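Read the two partners as drawn. In `C/[N+:4]([CH2-:1])=[CH:9]/C` the nitrogen N4 carries a formal positive charge and a methyl group; on one side of it stands the methylene carbon C1 with the formal negative charge, on the other side C9, which bears a hydrogen and a methyl group. In `C[C:2]#[C:3]Br` the triple bond joins C2, which holds a methyl group, and C3, which holds the bromine.

The product `C[N:4]1[CH2:1][C:3](Br)=[C:2](C)[C@@H:9]1C` is a ring of five atoms as drawn. C9-C2 forms and C1-C3 forms. C2-C3 drops to a double bond, and C9-N4 drops to a single bond. Bromine stays on C3, next to the methylene C1, and the two methyl-bearing carbons C2 and C9 end up as neighbours.

How high is the saddle point of this ring closure, and how far does the answer depend on what is meant by the word barrier? A convention comes before any value: what follows is electronic energy at ωB97M-V/def2-TZVP on geometries from B3LYP-D3(BJ)/def2-SVP in the gas phase wherever nothing else is named, with each barrier counted from the complex of the two partners.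

With that settled, the calculation finds a 6.0 kcal/mol barrier in electronic energy above the complex of the two partners at ωB97M-V/def2-TZVP//B3LYP-D3(BJ)/def2-SVP in the gas phase.

What does the vibrational ground state do to it? Here going from electronic energy to electronic energy with zero-point energy at B3LYP-D3(BJ)/def2-SVP in the gas phase moves the barrier, counted from the complex of the two partners, by 0.8 kcal/mol, which counts as about the same. For the thermal step that comes next, going from electronic energy to enthalpy at B3LYP-D3(BJ)/def2-SVP in the gas phase moves the barrier, counted from the complex of the two partners, by 0.3 kcal/mol, which counts as about the same.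

What happens on the way to free energy? In the harmonic treatment, going from electronic energy to free energy (harmonic, 1 atm) at B3LYP-D3(BJ)/def2-SVP in the gas phase raises the barrier, counted from the complex of the two partners, by 3.8 kcal/mol.

Soft vibrations can be handled in another way. After Grimme, the entropy of each vibration is placed between that of a harmonic oscillator and that of a free rotor, closer to the rotor the softer the vibration is, while zero-point energy and enthalpy remain harmonic. Treated like this, going from electronic energy to free energy (low modes after Grimme, 1 atm) at B3LYP-D3(BJ)/def2-SVP in the gas phase raises the barrier, counted from the complex of the two partners, by 2.4 kcal/mol.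

Which values do other levels return for the same geometries? Side by side, keeping the structures of the saddle point and of the minima on both sides as B3LYP-D3(BJ)/def2-SVP gave them, the barrier in electronic energy above the complex of the two partners in the gas phase is 4.3 kcal/mol at B3LYP-D3(BJ)/def2-SVP, 5.4 kcal/mol at B3LYP-D3(BJ)/def2-TZVP, 6.3 kcal/mol at ωB97X-D/def2-SVP, 7.7 kcal/mol at ωB97X-D/def2-TZVP and 6.0 kcal/mol at ωB97M-V/def2-TZVP. Against the geometry's own level, in electronic energy in the gas phase, the change from B3LYP-D3(BJ)/def2-SVP to B3LYP-D3(BJ)/def2-TZVP//B3LYP-D3(BJ)/def2-SVP raises the barrier, counted from the complex of the two partners, by 1.1 kcal/mol. With the other functional, in electronic energy in the gas phase, the change from B3LYP-D3(BJ)/def2-SVP to ωB97X-D/def2-SVP//B3LYP-D3(BJ)/def2-SVP raises the barrier, counted from the complex of the two partners, by 2.0 kcal/mol, and in electronic energy in the gas phase, the change from B3LYP-D3(BJ)/def2-SVP to ωB97X-D/def2-TZVP//B3LYP-D3(BJ)/def2-SVP raises the barrier, counted from the complex of the two partners, by 3.4 kcal/mol.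

What remains is the standard state of the free energy. For the harmonic treatment the computed result is a 9.7 kcal/mol barrier in free energy (harmonic, 1 M) above the complex of the two partners at ωB97M-V/def2-TZVP//B3LYP-D3(BJ)/def2-SVP in the gas phase.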